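`O=C[C:2]1=[CH:6][C@@H:4](c2ccccc2)[S:8](=O)(=O)[CH2:7]1`

A formyl group on C2, a phenyl group on C4 and two oxygen atoms doubly bonded to S8: these are the groups that the drawing places on the reacting atoms of this step, `O=C[C:2]1=[CH:6][C@@H:4](c2ccccc2)[S:8](=O)(=O)[CH2:7]1>>O=C[C:2](/[CH:6]=[CH:4]/c1ccccc1)=[CH2:7].O=[S:8]=O`. The step drawn here, read from left to right, is a cheletropic loss of sulfur dioxide from a 3-sulfolene to a diene.

Taken atom by atom, the left-hand side is a single ring with two substituents on its carbon atoms. The ring of the reactant has five atoms: C2, C6, C4, S8 and C7. Its one carbon-carbon double bond lies between C2 and C6. C2 bears no hydrogen, and the carbonyl carbon of the formyl group is bonded directly to it. C6 carries one hydrogen and no other substituent. C4, the ring neighbour of C6, carries one hydrogen and the phenyl group, and it is the stereocentre of the reactant, with its configuration drawn. S8 is the sulfur of a sulfonyl group, bonded within the ring to C4 and to C7. C7 is a methylene carbon with two hydrogens and no further group. The two carbons bonded to S8 therefore differ as drawn: C4 bears the phenyl group, and C7 bears hydrogens alone.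

Reading across the arrow, two bonds break, C4-S8 and C7-S8, and the sulfur leaves the ring with both of its oxygen atoms. C4-C6 rises to a double bond. C2-C7 rises to a double bond. C6-C2 drops to a single bond. No bond forms between atoms that were unbonded in the reactant: the three carbon-carbon bonds change in order alone, and the carbon skeleton stays connected as one open chain running from C4 through C6 and C2 to C7.

The open-chain product has the formyl group on C2, next to a methylene end at C7. The phenyl group remains on C4, and the double bond between C4 and C6 is drawn trans. The drawing fixes the two ends of the step and leaves open the state of these five bonds at the saddle point.

A bond's progress is the share made of its change in Wiberg bond order from end to end of the path; the energies, electronic, in the gas phase, at B3LYP-D3(BJ)/def2-SVP, count from the minimum at the reactant end of the path. The barrier comes to 13.3 kcal/mol, the reaction energy to -4.8 kcal/mol. At the saddle point C4-S8 measures 2.49 Å (bond order 0.25) and C7-S8 measures 2.11 Å (bond order 0.48). 50%: so far, on the mean, the two breaking bonds have come at the saddle point; over 408 steps of the class, computed alike, the median is 54%, and the middle eight tenths run from 50% to 58%: this step lies at the lower edge of that span, within a point of its end. Halved at the median of their reaction energies, +1.1 kcal/mol, these steps show a median of 54% at the saddle points of the half with the lower reaction energies and of 55% in the other half: within a point of each other: in this class the two halves do not part; this step is of the half with the lower reaction energies. Taken class by class, 87 classes computed alike: the classes' saddle points lie at a median of 27% in the third with the most downhill median reaction energies (-107.9 kcal/mol to -31.5 kcal/mol), 39% in the middle third, 51% in the third at the uphill end (-9.5 kcal/mol to +39.7 kcal/mol); this step's class, at +1.1 kcal/mol, belongs to the last third; for related steps textbooks know this direction, the more downhill the earlier the saddle point, as the Hammond postulate. Eight of ten or more of the steps of this step's class keep within 4 points of its median; allow for as much on a next step of the class. On the same geometries the more reliable ωB97M-V/def2-TZVP gives this step a barrier of 27.1 kcal/mol and a reaction energy of +7.2 kcal/mol. In electronic energy the step is therefore uphill, not downhill. At ωB97M-V/def2-TZVP the median reaction energy for this step's class would be about +14 kcal/mol in place of +1.1 kcal/mol.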